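`CS[C:7](=[S:2])[O:8][c:1]1cccc(Br)c1`

Student: Which bonds change when the aryl ring of this thiono compound moves, and how high is the top of the path?

Tutor: C1-S2 forms and C1-O8 breaks: those are the two bonds that have to be made and broken. Here is the reaction as drawn, with labels on the reacting atoms: `CS[C:7](=[S:2])[O:8][c:1]1cccc(Br)c1>>CS[C:7]([S:2][c:1]1cccc(Br)c1)=[O:8]`. On the left, the ring carbon C1 is bonded to O8, O8 is bonded to C7, and C7 carries S2 through a double bond. On the right, C1 is bonded to S2, S2 is bonded to C7, and C7 carries O8 through a double bond. Both O8 and S2 stay on C7 from one side of the arrow to the other, so the ring is what changes partner. C7 also keeps the sulfur that bears the methyl group, and the bromine stays on the ring, meta to C1. Reading the drawing bond by bond, O8-C7 rises to a double bond and C7-S2 drops to a single bond.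

As drawn, from left to right, this step is a 1,3 shift of an aryl group from oxygen to sulfur in O-aryl thiono compounds.

The drawing tells us which atoms are joined on each side of the arrow. It gives no energy, and the height you asked about has to come from the calculation. For that part, energies are given in electronic energy at B3LYP-D3(BJ)/def2-SVP in the gas phase and a barrier is counted from the minimum at the reactant end of the path, unless something else is named. One more convention: the bond orders are of Wiberg's kind, in the IAO basis.

Now let us walk along the path from the reactant end, keeping an eye on C1 and its distances to S2 and O8. On the climb, 25% into the stretch of the path in which the bonds change, the electronic energy at B3LYP-D3(BJ)/def2-SVP in the gas phase stands at 31.2 kcal/mol above the minimum at the reactant end of the path; C1-S2 is 2.44 Å long (bond order 0.22), C1-O8 is 1.64 Å long (0.74).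

Where does the transition state lie? The transition state is reached at 48% of the stretch of the path in which the bonds change. How high does it stand? The climb comes out as a barrier of 39.8 kcal/mol above the minimum at the reactant end of the path, in electronic energy at B3LYP-D3(BJ)/def2-SVP in the gas phase. Beside it stands a barrier of 41.1 kcal/mol above the minimum at the reactant end of the path, in electronic energy at ωB97M-V/def2-TZVP//B3LYP-D3(BJ)/def2-SVP in the gas phase.

How far have C1-S2 and C1-O8 changed at the transition state, taking the two bonds as a pair? At the transition state the two forming and breaking bonds stand, on average, at 53% of their change in bond order; under 40% counts as early and over 60% as late, so it is central; the per cent of the stretch measures something else, the place on the way. The path has a single stage.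

Turn to C1 once more, with S2 and O8 on the other side of the top. 100% into the stretch of the path in which the bonds change, the electronic energy at B3LYP-D3(BJ)/def2-SVP in the gas phase stands at 10.6 kcal/mol above the minimum at the reactant end of the path; C1-S2 is 1.96 Å long (bond order 0.94), C1-O8 is 2.29 Å long (0.03).

At 100% of that stretch the path is not yet at its end: the energy there lies 24.0 kcal/mol above the minimum at the product end of the path. The whole step has a reaction energy of -13.4 kcal/mol between the minima at the two ends of the path, in electronic energy at B3LYP-D3(BJ)/def2-SVP in the gas phase.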